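How high is the barrier for this step, and how much does that number depend on the level of theory?

Start with the bonds in `CCC[C:5]([C-:1](S(C)(=O)=O)[N+:3](C)=[CH2:4])=[O:7]>>CCC[C:5]1=[C:1](S(C)(=O)=O)[N:3](C)[CH2:4][O:7]1`. C4-O7 is the one new bond that has to form, and O7 is the oxygen of the carbonyl group on C5. No bond is drawn as breaking outright. Instead, N3-C4 drops to a single bond, C5-O7 drops to a single bond and C1-C5 rises to a double bond. The reactant carries a formal negative charge on C1 and a formal positive charge on N3, and the product carries neither. Once O7 is joined to C4, a ring of five atoms is closed: C5, C1, N3, C4 and O7.

As drawn, from left to right, this step is a ring closure of an acyl azomethine ylide to a 4-oxazoline.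

So there are three things to ask. How high is the saddle point on the way to that ring? What reaction energy comes with it? And how far do these numbers differ from one level to another?

The saddle point and the minima on both sides were optimised at B3LYP-D3(BJ)/def2-SVP, and each other level is a single point on those structures. Here the level is B3LYP-D3(BJ)/def2-SVP in the gas phase, energies are told in electronic energy and a barrier is measured from the reactant at its lowest located minimum, save where something else is named.

For the geometry's own level, the calculation gives a 1.8 kcal/mol barrier at B3LYP-D3(BJ)/def2-SVP in the gas phase, in electronic energy, above the reactant at its lowest located minimum. The reaction energy to set beside it is a -12.5 kcal/mol reaction energy at B3LYP-D3(BJ)/def2-SVP in the gas phase, in electronic energy, between the reactant and the product, each at its lowest located minimum.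

The first single point leaves out the dispersion term. This level yields a 2.1 kcal/mol barrier at B3LYP/def2-SVP//B3LYP-D3(BJ)/def2-SVP in the gas phase, in electronic energy, above the reactant at its lowest located minimum. Its reaction energy comes out as a -13.2 kcal/mol reaction energy at B3LYP/def2-SVP//B3LYP-D3(BJ)/def2-SVP in the gas phase, in electronic energy, between the reactant and the product, each at its lowest located minimum. At B3LYP-D3(BJ)/def2-SVP, in electronic energy, the D3(BJ) dispersion term moves the barrier, counted from the reactant at its lowest located minimum, by 0.3 kcal/mol: the two values count as about the same.

Now take a second functional, first on the same basis set. Here the step has a 2.0 kcal/mol barrier at ωB97X-D/def2-SVP//B3LYP-D3(BJ)/def2-SVP in the gas phase, in electronic energy, above the reactant at its lowest located minimum. The reaction energy is a -17.2 kcal/mol reaction energy at ωB97X-D/def2-SVP//B3LYP-D3(BJ)/def2-SVP in the gas phase, in electronic energy, between the reactant and the product, each at its lowest located minimum. From B3LYP-D3(BJ)/def2-SVP to ωB97X-D/def2-SVP//B3LYP-D3(BJ)/def2-SVP the barrier, counted from the reactant at its lowest located minimum, moves by 0.2 kcal/mol: the two values count as about the same; both barriers are in electronic energy in the gas phase.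

The basis set changes next, with that functional kept. On the same geometries, the step now has a 2.1 kcal/mol barrier at ωB97X-D/def2-TZVP//B3LYP-D3(BJ)/def2-SVP in the gas phase, in electronic energy, above the reactant at its lowest located minimum. Beside it stands a -16.9 kcal/mol reaction energy at ωB97X-D/def2-TZVP//B3LYP-D3(BJ)/def2-SVP in the gas phase, in electronic energy, between the reactant and the product, each at its lowest located minimum. From B3LYP-D3(BJ)/def2-SVP to ωB97X-D/def2-TZVP//B3LYP-D3(BJ)/def2-SVP the barrier, counted from the reactant at its lowest located minimum, moves by 0.3 kcal/mol: the two values count as about the same; both barriers are in electronic energy in the gas phase.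

A third functional on that basis set remains. For this level, the calculation has a 1.6 kcal/mol barrier at ωB97M-V/def2-TZVP//B3LYP-D3(BJ)/def2-SVP in the gas phase, in electronic energy, above the reactant at its lowest located minimum. Its reaction energy is a -18.0 kcal/mol reaction energy at ωB97M-V/def2-TZVP//B3LYP-D3(BJ)/def2-SVP in the gas phase, in electronic energy, between the reactant and the product, each at its lowest located minimum. From B3LYP-D3(BJ)/def2-SVP to ωB97M-V/def2-TZVP//B3LYP-D3(BJ)/def2-SVP the barrier, counted from the reactant at its lowest located minimum, moves by 0.2 kcal/mol: the two values count as about the same; both barriers are in electronic energy in the gas phase.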